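`c1cc(ccc1C)-c1nc2onc(c2[c:1](c1)[C:2]([NH:4][c:7]1nn(CC(=O)NCC)c[n:3]1)=[O:5])C`

The part that moves is the bond C2-N4, between the carbonyl carbon and the amide nitrogen of this molecule: `c1cc(ccc1C)-c1nc2onc(c2[c:1](c1)[C:2]([NH:4][c:7]1nn(CC(=O)NCC)c[n:3]1)=[O:5])C`. N4 bears H4 and C7, a carbon of a triazole ring that carries an ethylamide arm on a ring nitrogen. C2 bears O5 and C1, a carbon of a pyridine ring that is fused to a methyl-bearing isoxazole and carries a methylphenyl group. The motion is a rotation about the bond from carbon to nitrogen in an N-aryl amide. The side of O5 is held by H4 in the starting form and by C7 in the final form. The neural network potential OrbMol v2 supplied both energies and geometries.

The forecaster, seeing H4 beside O5, placed C7 across from O5 and next to the fused rings on C1, and judged the start to be the crowded, less favoured cis-type amide, from which the climb should be shorter than from the usual form at the end. It took the barrier to come mainly from losing the overlap of the lone pair of N4 with the carbonyl, an overlap it judged weaker than in a simple amide, since the electron-poor triazole drew that lone pair away through C7 and the ring bearing C1 competed a little, though that ring was probably twisted out of the amide plane by the neighbouring methyl-bearing isoxazole. Strain in the start, partly released on twisting, was thought to shorten the climb further. Against this it set a repulsion in the end form between O5 and a ring nitrogen lone pair, along with a possible small contact between H4 and a ring nitrogen in the start. It then began from a plain secondary amide in the gas phase, took a few units off for the cis form and a little more for the electron-poor substituent, and committed to a figure. At the saddle it pictured C2-N4 losing its partial double bond, N4 turning somewhat pyramidal and the axis stretching.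

Numbers mean gas-phase electronic energy, counted from the starting form, where nothing else is named. The calculation finds a 12.3 kcal/mol barrier in electronic energy. The barrier belongs to a single initial conformer. On the barrier in electronic energy the forecaster named 13.0 kcal/mol, which is 0.7 kcal/mol too high. Thermal corrections give 13.0 kcal/mol as the free energy of activation at 298 K (Grimme's treatment of low modes). The end lies at 0.1 kcal/mol in electronic energy against the start, which counts as level. The free energy of the step at 298 K comes to 0.5 kcal/mol. The potential approximates ωB97M-V/def2-TZVPD.

C2-N4 is 1.45 Å at the top of the barrier, against 1.37 Å in the starting form and 1.38 Å in the final form. The guess for the axis at the saddle point, 1.43 Å, ended up 0.02 Å too short. At the top of the barrier the torsion angle O5-C2-N4-H4 comes to 66°; it is about 5° in the starting form and about 160° in the final form. The torsion O5-C2-N4-C7 is about -165° in the starting form, -60° at the top of the barrier and about 5° in the final form. At the top of the barrier H4 and C7 straddle the carbonyl plane and lean toward O5. The sum of the three bond angles at N4 goes from 359° in the starting form to about 335° at the top of the barrier and to 356° in the final form. C2-O5 measures 1.20 Å at the top of the barrier, against 1.21 Å in the starting form and 1.21 Å in the final form. At the top of the barrier C2-C1 stands at 1.49 Å; it is 1.50 Å in the starting form and 1.50 Å in the final form. The twist about C7-N4 (zero when flat) reads about 35° at the top of the barrier, against about 10° in the starting form and about 45° in the final form. A turn about C7-N4 comes with the motion. A turn about C2-C1 comes with the motion. Only one of the two paths over the top was followed.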